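`O=[S@@:5](c1ccccn1)[O:9][CH2:1][CH:2]=[CH2:4]`

A: The ring in which the bonds change has five atoms, S5, O9, C1, C2 and C4, and the step is `O=[S@@:5](c1ccccn1)[O:9][CH2:1][CH:2]=[CH2:4]>>O=[S@:5](c1ccccn1)([CH2:4][CH:2]=[CH2:1])=[O:9]`. The step drawn here, read from left to right, is a [2,3] rearrangement of an allyl sulfinate to an allyl sulfone.

B: Take me through the drawing. What is attached to what at the start?

A: S5 carries a pyridine ring, a doubly bonded oxygen and O9. O9 holds the allyl chain through C1, and the chain's double bond lies between C2 and C4.

B: And in the product?

A: The chain is bonded to sulfur through C4, and its double bond lies between C1 and C2. O9 has lost its carbon and remains on sulfur as a second doubly bonded oxygen. C4-S5 forms and C1-O9 breaks. C2-C1 rises to a double bond, C4-C2 drops to a single bond, and O9-S5 rises to a double bond.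

B: Then the open questions. How high is the saddle point, and counted from where? How far does that number move with the level of theory, and with a solvent?

A: For the count, what follows is electronic energy at ωB97M-V/def2-TZVP on geometries from B3LYP-D3(BJ)/def2-SVP in the gas phase wherever nothing else is named, with each barrier counted from the reactant at its lowest located minimum. The step then faces a 34.3 kcal/mol barrier at ωB97M-V/def2-TZVP//B3LYP-D3(BJ)/def2-SVP in the gas phase, in electronic energy, above the reactant at its lowest located minimum.

B: This is one molecule, and the path has a minimum of its own on the reactant side. What is the count from there?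

A: The step has a 34.3 kcal/mol barrier at ωB97M-V/def2-TZVP//B3LYP-D3(BJ)/def2-SVP in the gas phase, in electronic energy, above the minimum at the reactant end of the path.

B: Now the level of theory. What do other levels give on the same geometries?

A: Keeping the structures of the saddle point and of the minima on both sides as B3LYP-D3(BJ)/def2-SVP gave them, the barrier in electronic energy above the reactant at its lowest located minimum in the gas phase is 33.0 kcal/mol at B3LYP-D3(BJ)/def2-SVP, 39.1 kcal/mol at M06-2X/6-311+G(d,p), 39.6 kcal/mol at M06-2X/6-31G(d) and 34.3 kcal/mol at ωB97M-V/def2-TZVP.

B: And against the level that supplied the geometries?

A: Going from B3LYP-D3(BJ)/def2-SVP to M06-2X/6-311+G(d,p)//B3LYP-D3(BJ)/def2-SVP, in electronic energy in the gas phase, raises the barrier, counted from the reactant at its lowest located minimum, by 6.1 kcal/mol. Beside that stands the second case: going from B3LYP-D3(BJ)/def2-SVP to M06-2X/6-31G(d)//B3LYP-D3(BJ)/def2-SVP, in electronic energy in the gas phase, raises the barrier, counted from the reactant at its lowest located minimum, by 6.6 kcal/mol.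

B: What does a surrounding continuum do to the number?

A: Going from the gas phase to a conductor-like polarizable continuum model of acetonitrile at B3LYP-D3(BJ)/def2-SVP, in electronic energy, lowers the barrier, counted from the reactant at its lowest located minimum, by 1.7 kcal/mol. With the other model of that solvent, going from the gas phase to the SMD (solvation model based on density) continuum model of acetonitrile at B3LYP-D3(BJ)/def2-SVP, in electronic energy, lowers the barrier, counted from the reactant at its lowest located minimum, by 1.5 kcal/mol.

B: And the second solvent?

A: Going from the gas phase to a conductor-like polarizable continuum model of toluene at B3LYP-D3(BJ)/def2-SVP, in electronic energy, moves the barrier, counted from the reactant at its lowest located minimum, by 0.9 kcal/mol, which counts as about the same. With its other model, going from the gas phase to the SMD (solvation model based on density) continuum model of toluene at B3LYP-D3(BJ)/def2-SVP, in electronic energy, moves the barrier, counted from the reactant at its lowest located minimum, by 0.8 kcal/mol, which counts as about the same.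

B: Where does the step lead?

A: The step has a 3.1 kcal/mol reaction energy at B3LYP-D3(BJ)/def2-SVP in the gas phase, in electronic energy, between the minima at the two ends of the path. It has a -10.9 kcal/mol reaction energy at ωB97M-V/def2-TZVP//B3LYP-D3(BJ)/def2-SVP in the gas phase, in electronic energy, between the minima at the two ends of the path.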